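`CC(C)/[N:8]=[CH:6]/[O:3][C:7](C)=O>>CC(C)[N:8]([C:7](C)=O)[CH:6]=[O:3]`

`CC/[N:8]=[CH:6]/[O:3][C:7](C)=O>>CC[N:8]([CH:6]=[O:3])[C:7](C)=O`

One class holds both reactions shown: taken from left to right as drawn, either one is a Mumm rearrangement.

Both the isopropyl member and the ethyl member carry the same reacting core, and the same bonds change in each. On the left-hand side stands one open-chain molecule: an acetyl group with its carbon C7 on O3, O3 on C6, and C6 double-bonded to N8, which holds the alkyl group. On the right-hand side stands one molecule again, with N8 as a nitrogen that carries three carbon groups: the acetyl group through C7, a formyl group through C6, and the alkyl group. The new bond is N8-C7; the bond that is lost is O3-C7. C6-O3 rises to a double bond and C6-N8 drops to a single bond. The one group that is changed is that alkyl group, isopropyl in one member and ethyl in the other. On each side it sits directly on N8, an atom whose bonds change.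

Reactants and products keep their gas-phase structures, and the solvent model is applied to these in a single-point calculation; the four reaction energies are electronic energies, computed at B3LYP-D3(BJ)/def2-SVP; lower means further towards the negative; at 1.0 kcal/mol or less apart, two reaction energies are too close to call; a reaction energy is, for both members, the difference between the reactant and the product, each at its lowest located minimum, left-hand side subtracted from right-hand side.

Taken in the gas phase, the reaction energy is -16.6 kcal/mol in the isopropyl member's case and -18.9 kcal/mol in the ethyl member's: the ethyl member is lower in reaction energy by 2.3 kcal/mol.

The isopropyl member has a reaction energy of -17.0 kcal/mol in a conductor-like polarizable continuum model of toluene, the ethyl member one of -19.6 kcal/mol: the ethyl member is lower in reaction energy by 2.6 kcal/mol.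

The difference, the ethyl member's reaction energy less the isopropyl member's, is what a formal exchange would cost or give: the ethyl member's reaction forwards together with the isopropyl member's backwards.

From the gas phase to the conductor-like model of toluene, -0.4 kcal/mol is the shift of the isopropyl member's reaction energy and -0.7 kcal/mol that of the ethyl member's; that takes the difference from -2.3 kcal/mol to -2.6 kcal/mol: a change of 0.3 kcal/mol.

From 109 reactions of this class 136 pairs were formed and counted: signs aside, the median is 0.5 kcal/mol for a reaction energy's shift and 0.3 kcal/mol for a difference's change, and 0.6 kcal/mol bounds the change in eight pairs out of ten; 96 pairs can be ranked in the gas phase, and in the conductor-like model of toluene the ranking is unchanged in 93, reversed in none and lost, as too close, in 3; this pair is part of that count.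

Given a further pair from this class, no correction is applied: the difference in the gas phase is taken over in the conductor-like model of toluene, and eight times out of ten that misses by 0.6 kcal/mol or less; of the 96 ranked pairs the ranking survives in 93; the 0.3 kcal/mol of a difference compares with 0.5 kcal/mol for a reaction energy on its own: larger, though not double; the accuracy of the continuum model is not what these counts test.

Held against that rule, this pair's difference changes by 0.3 kcal/mol, within the rule's 0.6 kcal/mol; and the ethyl member keeps the lower reaction energy from the gas phase to the conductor-like model of toluene.

How often such an estimate holds was counted on some computed cases of the class; for further cases it may hold less often.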